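`CO[C:4]1=[C:8](C)[C@@H:9]2[CH:1]=[CH:6][C@H:5]1[C:11](=O)[O:10]2`

The reactant holds a six-membered carbocycle crossed by a bridge of two atoms. C11, a carbonyl carbon, is bonded to C5 and to O10, and O10 is bonded to C9. C5 stands next to C4, which bears a methoxy group, and C9 stands next to C8, which bears a methyl group. C4 and C8 are joined by a double bond, and so are C1 and C6. With labels on the reacting atoms, the step reads `CO[C:4]1=[C:8](C)[C@@H:9]2[CH:1]=[CH:6][C@H:5]1[C:11](=O)[O:10]2>>O=[C:11]=[O:10].CO[c:4]1[cH:5][cH:6][cH:1][cH:9][c:8]1C`. As drawn, from left to right, this step is a retro-Diels-Alder loss of carbon dioxide from the bicyclic adduct of a 2-pyrone and an alkyne. Two bonds break, C5-C11 and C9-O10.

The forecaster reasoned that these two bonds would be coupled through one cyclic array of electrons, and that the step should pass through one stage. The forecaster expected a large driving force from the ring that would form and from the release of a small, stable molecule. A step with such a driving force should reach an early transition state. The forecaster judged C9-O10 to be the weaker and more polarisable bond. The forecaster pictured the departing fragment accepting negative charge, while C9 would tolerate positive character. C5-C11 should lack such help and should lag behind C9-O10. The forecaster argued that the forming ring and the methoxy group on C4 should lower the barrier.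

By convention, barriers are counted from the minimum at the reactant end of the path; unless something else is named they are given in electronic energy, in the gas phase, at B3LYP-D3(BJ)/def2-SVP. Bond orders are Wiberg bond orders in the IAO basis. The two bonds to watch along the path are C5-C11 and C9-O10. 4% into the stretch of the path in which the bonds change, the electronic energy at B3LYP-D3(BJ)/def2-SVP in the gas phase stands at 4.3 kcal/mol above the minimum at the reactant end of the path; C5-C11 is 1.57 Å long (bond order 0.87), C9-O10 is 1.61 Å long (0.78).

Where does the transition state lie? The transition state comes at 31% of the stretch of the path in which the bonds change. The blind forecast that the transition state would be early holds: judged by how far the bond changes have come at the transition state, 34% on average (under 40% early, over 60% late), the transition state is early; the per cent of the stretch says where it lies on the way, which is another measure.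

How high is this saddle point? The calculation gives a 15.0 kcal/mol barrier in electronic energy above the minimum at the reactant end of the path at ωB97M-V/def2-TZVP//B3LYP-D3(BJ)/def2-SVP in the gas phase. Beside it stands a 10.7 kcal/mol barrier in electronic energy above the minimum at the reactant end of the path at B3LYP-D3(BJ)/def2-SVP in the gas phase. The blind forecast of 28.0 kcal/mol for the barrier in electronic energy above the minimum at the reactant end of the path at B3LYP-D3(BJ)/def2-SVP in the gas phase lies 17.3 kcal/mol over the calculated value.

Do C9-O10 and C5-C11 change together or one after the other? C9-O10 is half changed at 32% of the stretch of the path in which the bonds change, while C5-C11 is half changed at 54% of that stretch. At the transition state, C9-O10 is further along than C5-C11. As for the sequence, the blind forecast that C9-O10 would change before C5-C11 along the path holds: along the path C5-C11 lags behind C9-O10. The forecast that the path would run in one stage holds: along the path the bonds change in one stage.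

Past the saddle point, the atoms to read are again C5, C11, C9 and O10. 77% into the stretch of the path in which the bonds change, the electronic energy at B3LYP-D3(BJ)/def2-SVP in the gas phase stands at 14.8 kcal/mol below the minimum at the reactant end of the path; C5-C11 is 2.13 Å long (bond order 0.21), C9-O10 is 2.31 Å long (0.05).

The point at 77% of that stretch is not the path's end: its energy stands 41.0 kcal/mol above the minimum at the product end of the path. The whole step has a -55.8 kcal/mol reaction energy in electronic energy between the minima at the two ends of the path at B3LYP-D3(BJ)/def2-SVP in the gas phase.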